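Question: for the fragmentation `[H]/N=[C:2](\[N:5]=[N:3]\[H])[CH:4](NC)[OH:6]>>CN[CH:4]=[O:6].N=[C:2]=[N:5][NH2:3]`, how high is the barrier at each of the levels applied to the one set of optimised structures, and by how much does each of them move it?

At the saddle point the reacting atoms form a ring of six: H6, O6, C4, C2, N5 and N3. The ring can be traced in the reactant `[H]/N=[C:2](\[N:5]=[N:3]\[H])[CH:4](NC)[OH:6]`. C4 bears the hydroxyl group, whose oxygen is O6 and whose hydrogen is H6, together with the methylamino group. C4 is bonded to C2, the carbon that also carries an imine nitrogen. C2 is bonded to N5, and N5 is doubly bonded to N3, which holds one hydrogen of its own.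

Going round this ring, six bonds change. O6-H6 breaks. N3-H6 forms, so N3 ends with two hydrogens. C4-C2 breaks, and the molecule falls into two fragments. C4-O6 rises to a double bond, which gives the formamide `CNC=O`. C2-N5 rises to a double bond, and N5-N3 drops to a single bond, which gives `N=[C:2]=[N:5][NH2:3]`, where C2 stands between two double bonds to nitrogen.

The drawn structures say which bonds change. How high is the barrier at the level that supplied the structures? What do the other levels give for it? Which way, and how far, does each one move the number? For the energies a convention is needed: the level is B3LYP-D3(BJ)/def2-SVP in the gas phase and the energies are given in electronic energy, unless something else is named; a barrier is counted from the minimum at the reactant end of the path.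

For the hydrogen transfer with cleavage of the carbon-carbon bond, the calculation finds that with the saddle point and the minima on both sides kept as optimised at B3LYP-D3(BJ)/def2-SVP, the barrier in electronic energy above the minimum at the reactant end of the path in the gas phase comes to 19.4 kcal/mol at B3LYP-D3(BJ)/def2-SVP, 19.7 kcal/mol at B3LYP/def2-SVP, 27.5 kcal/mol at M06-2X/def2-TZVP and 30.1 kcal/mol at ωB97M-V/def2-TZVP.

The reaction energy is a separate matter. For the optimisation level the calculation gives a reaction energy in electronic energy between the minima at the two ends of the path at B3LYP-D3(BJ)/def2-SVP in the gas phase that comes to -21.8 kcal/mol. Leaving out the dispersion term, it gives a reaction energy in electronic energy between the minima at the two ends of the path at B3LYP/def2-SVP//B3LYP-D3(BJ)/def2-SVP in the gas phase that comes to -23.0 kcal/mol. Next comes a reaction energy in electronic energy between the minima at the two ends of the path at M06-2X/def2-TZVP//B3LYP-D3(BJ)/def2-SVP in the gas phase that comes to -17.6 kcal/mol. The remaining level gives a reaction energy in electronic energy between the minima at the two ends of the path at ωB97M-V/def2-TZVP//B3LYP-D3(BJ)/def2-SVP in the gas phase that comes to -16.0 kcal/mol.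

Now the shifts of the barrier, in the same order of levels. As for the dispersion term, the calculation finds that at B3LYP-D3(BJ)/def2-SVP, in electronic energy, the D3(BJ) dispersion term moves the barrier, counted from the minimum at the reactant end of the path, by 0.3 kcal/mol, which counts as about the same. The calculation then finds that going from B3LYP-D3(BJ)/def2-SVP to M06-2X/def2-TZVP//B3LYP-D3(BJ)/def2-SVP, in electronic energy in the gas phase, raises the barrier, counted from the minimum at the reactant end of the path, by 8.0 kcal/mol. Finally, it finds that going from B3LYP-D3(BJ)/def2-SVP to ωB97M-V/def2-TZVP//B3LYP-D3(BJ)/def2-SVP, in electronic energy in the gas phase, raises the barrier, counted from the minimum at the reactant end of the path, by 10.7 kcal/mol.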